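`C[C@H:3](F)[CH2:2][O:1][CH:9]=[O:5]`

I start where any chemist starts, with the intact ester at the reactant end of the path, every bond in place as drawn. The carbon C3 carries a methyl group, a fluorine, the hydrogen H3 and the methylene carbon C2. C2 is bonded to O1, O1 to the formyl carbon C9, and C9 holds O5 by a double bond. The whole step, with labels on the atoms that matter, is `C[C@H:3](F)[CH2:2][O:1][CH:9]=[O:5]>>C[C:3](F)=[CH2:2].[O:1]=[CH:9][OH:5]`. The step drawn here, read from left to right, is an ester pyrolysis (syn elimination of an acid from a carboxylic or carbonic ester).

Now compare the two sides of the arrow, atom by atom. H3 is on C3 on the left and on O5 on the right, so H3-C3 breaks and H3-O5 forms. C2 and O1 are joined on the left and apart on the right, so C2-O1 breaks, and that is what leaves two molecules on the right. The skeleton around them has to change as well: C3-C2 rises to a double bond, O1-C9 rises to a double bond, and C9-O5 drops to a single bond. O1, which held the ester link, ends up as the carbonyl oxygen of the acid, and O5 ends up carrying the former H3. Walk round from H3 through C3, C2, O1 and C9 to O5 and you have counted the six atoms that form the ring of the transition state.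

A note on the numbers: unless something else is named, an energy here is an electronic energy at B3LYP-D3(BJ)/def2-SVP in the gas phase, and a barrier is counted from the minimum at the reactant end of the path. Likewise, the charges are IAO charges and the bond orders are of Wiberg's kind, in the IAO basis.

Now follow the path, watching H3, O5 and the C2-O1 bond. 1% into the stretch of the path in which the bonds change, the electronic energy at B3LYP-D3(BJ)/def2-SVP in the gas phase stands at 18.8 kcal/mol above the minimum at the reactant end of the path; H3-O5 is 1.75 Å long (bond order 0.05), H3-C3 is 1.08 Å long (0.87), C2-O1 is 1.50 Å long (0.89).

Where does the transition state lie? The transition state lies at 66% of the stretch of the path in which the bonds change. How far have the changing bonds come there? The three forming and breaking bonds have made 53% of their change in bond order at the transition state, on average: by that measure (under 40% early, over 60% late) it is central; where it lies on the way, in per cent of the stretch, is another measure. The path runs in one stage. And how high is that top? The calculation gives a barrier of 53.8 kcal/mol in electronic energy above the minimum at the reactant end of the path at B3LYP-D3(BJ)/def2-SVP in the gas phase. Right beside it stands a barrier of 58.8 kcal/mol in electronic energy above the minimum at the reactant end of the path at ωB97M-V/def2-TZVP//B3LYP-D3(BJ)/def2-SVP in the gas phase.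

Back to H3-O5, H3-C3 and C2-O1. 75% into the stretch of the path in which the bonds change, the electronic energy at B3LYP-D3(BJ)/def2-SVP in the gas phase stands at 47.6 kcal/mol above the minimum at the reactant end of the path; H3-O5 is 1.08 Å long (bond order 0.62), H3-C3 is 1.56 Å long (0.20), C2-O1 is 2.05 Å long (0.19). The point at 75% of that stretch is not the path's end: its energy stands 38.0 kcal/mol above the minimum at the product end of the path. The step as drawn comes out with a reaction energy of 9.6 kcal/mol in electronic energy between the minima at the two ends of the path at B3LYP-D3(BJ)/def2-SVP in the gas phase.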